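`COC[NH+:4](COC)[BH3-:5].[CH2:3]=[O:9]>>COC[N:4](COC)[BH2:5].[CH3:3][OH:9]`

`COC[NH+:4](COC)[BH3-:5].C[CH:3]=[O:9]>>COC[N:4](COC)[BH2:5].C[CH2:3][OH:9]`

Taken from left to right as drawn, the one reaction is a transfer of two hydrogens from an amine borane to a carbonyl group and so is the other.

Both members start from the same amine borane and end in the same neutral boron-nitrogen molecule, so that half of the drawing needs noting only once. On the left, N4 carries two methoxymethyl groups, H4 and B5, and has a formal positive charge. B5 carries H5 and two other hydrogens, and has a formal negative charge. Its partner is a carbonyl compound, with C3 double-bonded to O9. On the right, those formal charges are gone, and B5 is left with two hydrogens. The second product is an alcohol.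

Bond bookkeeping, the same for both members: H4-O9 and H5-C3 are new, H4-N4 and B5-H5 are gone, and C3-O9 drops to a single bond. So H4 ends up on O9, and H5 ends up on C3.

Now the one change. In the hydrogen member, the varied group on C3 is a hydrogen: formaldehyde goes in, methanol comes out. In the methyl member, a methyl group stands there: acetaldehyde goes in, ethanol comes out. On both sides of both reactions, the group sits directly on C3, an atom whose bonds change, and next to O9.

The four numbers rest on the structures optimised at B3LYP-D3(BJ)/def2-SVP; either member's reaction energy is a difference between the separate, relaxed molecules of the two sides: right-hand side less left-hand side; the reaction energies compared are electronic ones, for the gas phase; a difference of 1.0 kcal/mol or less is too close to call; above that, the lower reaction energy is the more negative or less positive one.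

The hydrogen member has a reaction energy of -26.5 kcal/mol at B3LYP-D3(BJ)/def2-SVP, the methyl member one of -20.8 kcal/mol: the hydrogen member is lower in reaction energy by 5.7 kcal/mol.

At B3LYP-D3(BJ)/def2-TZVP the hydrogen member shows a reaction energy of -28.2 kcal/mol, the methyl member one of -22.2 kcal/mol: a difference of 6.0 kcal/mol, and the hydrogen member lies lower.

The difference, the methyl member's reaction energy less the hydrogen member's, is what a formal exchange would cost or give: the methyl member's reaction forwards together with the hydrogen member's backwards.

Putting B3LYP-D3(BJ)/def2-TZVP in place of B3LYP-D3(BJ)/def2-SVP shifts the hydrogen member's reaction energy by -1.7 kcal/mol and the methyl member's by -1.4 kcal/mol; the difference between the two changes by 0.3 kcal/mol, from +5.7 kcal/mol to +6.0 kcal/mol.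

For this class the count runs over 271 pairs, which draw on 249 reactions: one reaction energy shifts by 0.5 kcal/mol and a pair's difference by 0.4 kcal/mol (median sizes); in eight pairs out of ten the difference changes by 1.0 kcal/mol at most; ranking is possible at B3LYP-D3(BJ)/def2-SVP for 198 pairs: at B3LYP-D3(BJ)/def2-TZVP the ranking comes out the same in 187, opposite in none, too close to call in 11; this pair is part of that count.

If the pair is a new one of this class, estimate the difference at B3LYP-D3(BJ)/def2-TZVP by the one at B3LYP-D3(BJ)/def2-SVP; eight times out of ten the two lie within 1.0 kcal/mol; the ranking is kept in 187 of 198 ranked pairs; for a single reaction energy the median shift is 0.5 kcal/mol, above the difference's 0.4 kcal/mol yet under two times that; the counts compare one setting with the other and give no verdict on either level.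

This pair: a change of 0.3 kcal/mol in the difference, within the 1.0 kcal/mol that covers eight pairs in ten; the hydrogen member stays the lower member, at B3LYP-D3(BJ)/def2-SVP and at B3LYP-D3(BJ)/def2-TZVP.

How often such an estimate holds was counted on some computed cases of the class; for further cases it may hold less often.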